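Read the groups around the reacting atoms straight off the drawing: `COC(OC)[CH2:7][OH:6].C1C[C:2](=[O:4])C1>>COC(OC)[CH:7]=[O:6].C1C[CH:2]([OH:4])C1`. C7 carries the hydroxyl group, O6 with H6 on it, and it also carries H7. The carbon next to C7 bears two methoxy groups. The second molecule is a ketone in a four-membered ring. C2 is its carbonyl carbon, double-bonded to O4. The drawing also fixes what must change: H7-C2 and H6-O4 form, while H7-C7 and O6-H6 break. C7-O6 rises to a double bond and C2-O4 drops to a single bond. As drawn, from left to right, this step is an uncatalysed transfer of two hydrogens from an alcohol to a carbonyl group.

The forecaster pictured both hydrogens moving in one coupled stage through a cyclic arrangement. It reasoned that no metal or acid would be there to polarise the carbonyl. It expected the carbon-hydrogen bond on C7 to break with no prior activation and charge to separate across the ring. It thought the two ether oxygens should make H7 less willing to leave. It expected the small ring to make the carbonyl carbon a more eager acceptor, and it judged that the two effects would roughly offset.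

The forecaster reasoned that trading a primary alcohol and a ketone for an aldehyde and a secondary alcohol would normally be slightly uphill. It argued that the carbonyl carbon turning tetrahedral in the small ring should tip the balance toward the products. It expected the dimethoxy carbon beside the new aldehyde to take back a part of that gain, and it concluded that the step would run downhill.

Now for the height of the barrier. Unless the sentence names something else, read every energy as electronic energy at ωB97M-V/def2-TZVP on geometries from B3LYP-D3(BJ)/def2-SVP in the gas phase and every barrier as measured from the separated molecules. Between the two sides stands a 32.8 kcal/mol barrier in electronic energy above the separated molecules at ωB97M-V/def2-TZVP//B3LYP-D3(BJ)/def2-SVP in the gas phase. The blind forecast of 38.0 kcal/mol for the barrier in electronic energy above the separated molecules at ωB97M-V/def2-TZVP//B3LYP-D3(BJ)/def2-SVP in the gas phase was 5.2 kcal/mol too high.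

Two molecules have to find each other first, before anything moves. Counted another way, the same saddle point stands at a 38.7 kcal/mol barrier in electronic energy above the complex of the two partners at ωB97M-V/def2-TZVP//B3LYP-D3(BJ)/def2-SVP in the gas phase. The gap between the two starting points comes next. Counted from the complex of the two partners the barrier in electronic energy at B3LYP-D3(BJ)/def2-SVP in the gas phase is 9.2 kcal/mol higher than counted from the separated molecules. One caution: in a basis of this size each partner borrows the other's basis functions once the two are close, which lowers the complex and the transition state by a few kcal/mol against the separated molecules (basis-set superposition).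

Now keep the structures and change only the method used for the energy. Level after level on the same structures (the saddle point and the minima on both sides, from B3LYP-D3(BJ)/def2-SVP), the barrier in electronic energy above the separated molecules in the gas phase reads 24.2 kcal/mol at B3LYP-D3(BJ)/def2-SVP, 33.6 kcal/mol at B3LYP/6-31G(d), 31.9 kcal/mol at M06-2X/def2-TZVP, 26.0 kcal/mol at PBE0-D3(BJ)/def2-TZVP and 32.8 kcal/mol at ωB97M-V/def2-TZVP. The same readings can also be put as shifts, one method at a time. With B3LYP-D3(BJ)/def2-SVP as the reference, B3LYP/6-31G(d)//B3LYP-D3(BJ)/def2-SVP gives a barrier, counted from the separated molecules, that is 9.4 kcal/mol higher, in electronic energy in the gas phase. Then, with B3LYP-D3(BJ)/def2-SVP as the reference, M06-2X/def2-TZVP//B3LYP-D3(BJ)/def2-SVP gives a barrier, counted from the separated molecules, that is 7.7 kcal/mol higher, in electronic energy in the gas phase. Finally, with B3LYP-D3(BJ)/def2-SVP as the reference, PBE0-D3(BJ)/def2-TZVP//B3LYP-D3(BJ)/def2-SVP gives a barrier, counted from the separated molecules, that is 1.8 kcal/mol higher, in electronic energy in the gas phase.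

That leaves the question of where the step leads. The path ends on a 9.6 kcal/mol reaction energy in electronic energy between the minima at the two ends of the path at ωB97M-V/def2-TZVP//B3LYP-D3(BJ)/def2-SVP in the gas phase. A second method gives a 9.1 kcal/mol reaction energy in electronic energy between the minima at the two ends of the path at B3LYP-D3(BJ)/def2-SVP in the gas phase. The separated molecules give a 9.9 kcal/mol reaction energy in electronic energy between the separate, relaxed molecules of the two sides at ωB97M-V/def2-TZVP//B3LYP-D3(BJ)/def2-SVP in the gas phase. The blind forecast of -3.0 kcal/mol for the reaction energy in electronic energy between the separate, relaxed molecules of the two sides at ωB97M-V/def2-TZVP//B3LYP-D3(BJ)/def2-SVP in the gas phase was 12.9 kcal/mol too low.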